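In `C[c:1]1c([NH2:8])[cH:9][o:7][cH:3]1` the reacting atoms, apart from the amino nitrogen, belong to a five-membered ring that holds one oxygen, O7. C1 carries a methyl group, and its ring neighbour, an unlabelled carbon, carries the amino nitrogen N8. That same unlabelled carbon is bonded to C9, which in turn is bonded to O7. On the other side of the oxygen stands C3, joined to C1. N8 and C9 are therefore both attached to one carbon while being unconnected to each other.

The product `C[C:1](C1=[CH:9][NH2+:8]1)=[CH:3][O-:7]` shows what the step does with this arrangement. C9-N8 forms, which closes a three-membered ring of N8, C9 and the carbon between them. O7-C9 breaks, so the five-membered ring is opened. As drawn, N8 keeps both hydrogens and takes a formal positive charge, while O7 remains on C3 with a formal negative charge. The whole change reads `C[c:1]1c([NH2:8])[cH:9][o:7][cH:3]1>>C[C:1](C1=[CH:9][NH2+:8]1)=[CH:3][O-:7]`.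

Two charges are thus drawn apart in a molecule that began neutral, and a small ring replaces a larger one. How high is the saddle point between these two minima, and how does that height depend on the level chosen to evaluate it? How does the energy of the product minimum stand against the reactant minimum?

A convention comes before any energy: barriers are counted from the minimum at the reactant end of the path; unless something else is named they are given in electronic energy, in the gas phase, at B3LYP-D3(BJ)/def2-SVP. For the product, the optimised end points yield a 74.6 kcal/mol reaction energy in electronic energy between the minima at the two ends of the path at B3LYP-D3(BJ)/def2-SVP in the gas phase. For the climb to the saddle point, with the saddle point and the minima on both sides kept as optimised at B3LYP-D3(BJ)/def2-SVP, the barrier in electronic energy above the minimum at the reactant end of the path in the gas phase comes to 80.7 kcal/mol at B3LYP-D3(BJ)/def2-SVP, 80.9 kcal/mol at B3LYP/def2-SVP and 84.8 kcal/mol at M06-2X/def2-TZVP.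

The other levels are single points on these structures, taken here in the order of their names. Leaving out the dispersion term comes next: going from B3LYP-D3(BJ)/def2-SVP to B3LYP/def2-SVP//B3LYP-D3(BJ)/def2-SVP, in electronic energy in the gas phase, moves the barrier, counted from the minimum at the reactant end of the path, by 0.2 kcal/mol, which counts as about the same. The product side at that level appears as a 74.4 kcal/mol reaction energy in electronic energy between the minima at the two ends of the path at B3LYP/def2-SVP//B3LYP-D3(BJ)/def2-SVP in the gas phase. The remaining level has for the product a 75.0 kcal/mol reaction energy in electronic energy between the minima at the two ends of the path at M06-2X/def2-TZVP//B3LYP-D3(BJ)/def2-SVP in the gas phase. As for the saddle point, going from B3LYP-D3(BJ)/def2-SVP to M06-2X/def2-TZVP//B3LYP-D3(BJ)/def2-SVP, in electronic energy in the gas phase, raises the barrier, counted from the minimum at the reactant end of the path, by 4.1 kcal/mol.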